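`N#C[C:1]1=[CH:9]C[CH:7]=[CH:8]1.N#C[CH:3]=[CH2:6]`

At the saddle point of this step the reacting atoms form a ring of six: C9, C1, C8 and C7 from `N#C[C:1]1=[CH:9]C[CH:7]=[CH:8]1`, and C3 and C6 from `[CH2:6]=[CH:3]C#N`. The transition state is endo. The step drawn here, read from left to right, is a Diels-Alder reaction.

Which bonds change in that ring? The drawn structures settle this. The reactant `N#C[C:1]1=[CH:9]C[CH:7]=[CH:8]1` is a five-membered ring with a cyano group on C1 and two double bonds, C9-C1 and C8-C7. The partner `[CH2:6]=[CH:3]C#N` has its double bond at C6-C3 and its cyano group on C3. C9-C6 and C7-C3 are the two new bonds. C1-C8 rises to a double bond. C9-C1, C8-C7 and C6-C3 each drop to a single bond. The methylene carbon between C7 and C9 ends as a one-atom bridge in `N#C[C:1]1=[CH:8][C@H:7]2C[C@@H:9]1[CH2:6][C@H:3]2C#N`, and the cyano groups stay on C1 and C3.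

Where do the structures come from? The saddle point and the minima on both sides were optimised at B3LYP-D3(BJ)/def2-SVP in gas phase. Every other level in this text is a single point on those structures.

How high is the barrier? Energies are given in electronic energy at B3LYP-D3(BJ)/def2-SVP in the gas phase, unless something else is named, and a barrier is counted from the separated molecules. The step has a 9.3 kcal/mol barrier in electronic energy above the separated molecules at B3LYP-D3(BJ)/def2-SVP in the gas phase.

What do the single points give for that saddle point? One of them yields a 17.5 kcal/mol barrier in electronic energy above the separated molecules at B3LYP/6-31G(d)//B3LYP-D3(BJ)/def2-SVP in the gas phase. The other yields a 12.7 kcal/mol barrier in electronic energy above the separated molecules at B3LYP-D3(BJ)/def2-TZVP//B3LYP-D3(BJ)/def2-SVP in the gas phase.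

And the energy of the whole step, from the two reactants to the bridged product? The calculation gives a reaction energy in electronic energy between the separate, relaxed molecules of the two sides at B3LYP-D3(BJ)/def2-SVP in the gas phase that comes to -28.8 kcal/mol. Next comes a reaction energy in electronic energy between the separate, relaxed molecules of the two sides at B3LYP/6-31G(d)//B3LYP-D3(BJ)/def2-SVP in the gas phase that comes to -21.7 kcal/mol. Then comes a reaction energy in electronic energy between the separate, relaxed molecules of the two sides at B3LYP-D3(BJ)/def2-TZVP//B3LYP-D3(BJ)/def2-SVP in the gas phase that comes to -22.5 kcal/mol.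

By how much does each of these barriers differ from the one at the level of the optimisation? Going from B3LYP-D3(BJ)/def2-SVP to B3LYP/6-31G(d)//B3LYP-D3(BJ)/def2-SVP, in electronic energy in the gas phase, raises the barrier, counted from the separated molecules, by 8.2 kcal/mol. For the remaining single point, going from B3LYP-D3(BJ)/def2-SVP to B3LYP-D3(BJ)/def2-TZVP//B3LYP-D3(BJ)/def2-SVP, in electronic energy in the gas phase, raises the barrier, counted from the separated molecules, by 3.4 kcal/mol. Outside that comparison, ωB97M-V/def2-TZVP, which benchmarks usually find more accurate, gives this step a barrier of 15.2 kcal/mol and a reaction energy of -31.3 kcal/mol on the same geometries.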